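`c1ccc([NH2+:3][BH3-:4])cc1.C[N:2]=[CH2:7]>>c1ccc([NH:3][BH2:4])cc1.C[NH:2][CH3:7]`

`Fc1ccc([NH2+:3][BH3-:4])cc1.C[N:2]=[CH2:7]>>Fc1ccc([NH:3][BH2:4])cc1.C[NH:2][CH3:7]`

The two reactions drawn here belong to one class: read from left to right, each is a transfer of two hydrogens from an amine borane to an imine.

The single change between the two structures is one atom on the aromatic ring: the phenyl member has a hydrogen on the ring carbon across from the carbon bonded to N3, and the 4-fluorophenyl member has a fluorine there. That fluorine stands on no reacting atom and on no neighbour of one; it is further off, on the far side of the ring from N3. The rest of the drawing is shared. In the amine borane, N3 is bonded to the ring, to the boron B4 and to two hydrogens, one of them H3, and B4 carries three hydrogens, one of them H4. N3 is drawn with a positive charge and B4 with a negative one. The partner is a small imine: N2 bears a methyl group and is double-bonded to C7, a methylene end. In both members two bonds break, H3-N3 and B4-H4, and two form, H3-N2 and H4-C7. C7-N2 drops to a single bond. The products are dimethylamine and an aryl amine in which N3 is bonded to the ring, to B4 and to one hydrogen, with two hydrogens on B4.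

The geometries come from B3LYP-D3(BJ)/def2-SVP for both levels; two barriers that lie 1.0 kcal/mol or less apart count as too close to call; the kind of energy and the medium stay the same throughout: electronic energy, in the gas phase; either member's barrier starts from the separated molecules.

The phenyl member comes to a barrier of 9.6 kcal/mol at M06-2X/def2-TZVP, the 4-fluorophenyl member to one of 9.0 kcal/mol; with 0.6 kcal/mol between the two, the barriers are too close to call.

For the phenyl member the barrier at ωB97M-V/def2-TZVP is 10.7 kcal/mol, for the 4-fluorophenyl member it is 9.5 kcal/mol: the 4-fluorophenyl member has the lower one, by 1.2 kcal/mol.

The phenyl member's barrier moves by +1.1 kcal/mol from M06-2X/def2-TZVP to ωB97M-V/def2-TZVP, the 4-fluorophenyl member's by +0.5 kcal/mol; the gap between the two, counted as the 4-fluorophenyl member's barrier less the phenyl member's, changes from -0.6 kcal/mol to -1.2 kcal/mol, by 0.6 kcal/mol.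

For the 148 pairs counted in this class, which 122 reactions make up, barriers move by 1.8 kcal/mol in the median, gaps by 0.3 kcal/mol, each taken without its sign; in eight of ten pairs the gap moves by 0.6 kcal/mol at most; among the 90 pairs with a called gap at M06-2X/def2-TZVP the order is the same at ωB97M-V/def2-TZVP for 80, the other way round for none and too close to call for 10; the count holds this pair too.

If a further pair of this class is in question, the gap at M06-2X/def2-TZVP carries over to ωB97M-V/def2-TZVP as it is, within 0.6 kcal/mol in eight cases of ten; a barrier by itself moves by 1.8 kcal/mol in the median, at least twice as far as a gap (0.3 kcal/mol); the 0.6 kcal/mol comes from the spread of the gaps' moves and holds nothing of the error of either level.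

For this pair the gap's move is 0.6 kcal/mol: within the 0.6 kcal/mol of eight in ten; and an order that cannot be called at M06-2X/def2-TZVP is called at ωB97M-V/def2-TZVP: the lower barrier is the 4-fluorophenyl member's.

How often such an estimate holds was counted on some computed cases of the class; for further cases it may hold less often.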